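In `FC(F)/[CH:1]=[CH:7]/[CH:3]=[CH:8]/COC[CH:2]=[CH2:6]>>FC(F)[C@H:1]1[CH2:6][C@H:2]2COC[C@H:8]2[CH:3]=[CH:7]1`, C1 carries a difluoromethyl group and stands at one end of the conjugated chain C1, C7, C3, C8. C8, at the other end of that chain, carries a methylene group that leads through an oxygen atom to a further methylene group, and this one is bonded to C2. C2 is joined by a double bond to C6, a terminal methylene end. A tether of three atoms therefore links C8 and C2.

Setting the two sides of the drawing against each other, C8-C2 and C1-C6 form. C8-C3, C7-C1 and C2-C6 each drop to a single bond, and C3-C7 rises to a double bond. The product as drawn has a six-membered carbocycle fused to a five-membered ring that holds the oxygen. The step drawn here, read from left to right, is an intramolecular Diels-Alder reaction. At the saddle point the ring fusion is cis.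

The saddle point and the minima on both sides were optimised at B3LYP-D3(BJ)/def2-SVP, and every other level discussed in this case is a single point on those structures. How high is the barrier, what energy separates the two ends of the step, and how far do these numbers differ from one level to another? Unless something else is named, barriers are counted from the reactant at its lowest located minimum and given in electronic energy, in the gas phase, at B3LYP-D3(BJ)/def2-SVP. For the geometry's own level, the calculation arrives at a barrier that comes to 19.4 kcal/mol in electronic energy above the reactant at its lowest located minimum at B3LYP-D3(BJ)/def2-SVP in the gas phase. Across the whole step it yields a reaction energy that comes to -38.0 kcal/mol in electronic energy between the reactant and the product, each at its lowest located minimum at B3LYP-D3(BJ)/def2-SVP in the gas phase.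

Which barrier comes from B3LYP/def2-SVP, the same level stripped of its dispersion term? On those geometries the calculation gives a barrier that comes to 25.7 kcal/mol in electronic energy above the reactant at its lowest located minimum at B3LYP/def2-SVP//B3LYP-D3(BJ)/def2-SVP in the gas phase. For the two ends of the step it returns a reaction energy that comes to -33.0 kcal/mol in electronic energy between the reactant and the product, each at its lowest located minimum at B3LYP/def2-SVP//B3LYP-D3(BJ)/def2-SVP in the gas phase. At B3LYP-D3(BJ)/def2-SVP, in electronic energy, the D3(BJ) dispersion term lowers the barrier, counted from the reactant at its lowest located minimum, by 6.3 kcal/mol.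

Another basis set enters with B3LYP/6-31G(d). Computed on the same geometries, the result is a barrier that comes to 24.7 kcal/mol in electronic energy above the reactant at its lowest located minimum at B3LYP/6-31G(d)//B3LYP-D3(BJ)/def2-SVP in the gas phase. Beside it stands a reaction energy that comes to -33.4 kcal/mol in electronic energy between the reactant and the product, each at its lowest located minimum at B3LYP/6-31G(d)//B3LYP-D3(BJ)/def2-SVP in the gas phase. In electronic energy in the gas phase, the change from B3LYP-D3(BJ)/def2-SVP to B3LYP/6-31G(d)//B3LYP-D3(BJ)/def2-SVP raises the barrier, counted from the reactant at its lowest located minimum, by 5.3 kcal/mol.

What of a different functional, with a different basis set as well? For M06-2X/def2-TZVP the calculation reports a barrier that comes to 24.6 kcal/mol in electronic energy above the reactant at its lowest located minimum at M06-2X/def2-TZVP//B3LYP-D3(BJ)/def2-SVP in the gas phase. The step as a whole carries a reaction energy that comes to -37.8 kcal/mol in electronic energy between the reactant and the product, each at its lowest located minimum at M06-2X/def2-TZVP//B3LYP-D3(BJ)/def2-SVP in the gas phase. In electronic energy in the gas phase, the change from B3LYP-D3(BJ)/def2-SVP to M06-2X/def2-TZVP//B3LYP-D3(BJ)/def2-SVP raises the barrier, counted from the reactant at its lowest located minimum, by 5.2 kcal/mol.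

One further functional remains, and it comes with a dispersion term and the basis set of the geometry's own level. On the same geometries, PBE0-D3(BJ)/def2-SVP yields a barrier that comes to 17.3 kcal/mol in electronic energy above the reactant at its lowest located minimum at PBE0-D3(BJ)/def2-SVP//B3LYP-D3(BJ)/def2-SVP in the gas phase. Its counterpart for the whole step is a reaction energy that comes to -48.4 kcal/mol in electronic energy between the reactant and the product, each at its lowest located minimum at PBE0-D3(BJ)/def2-SVP//B3LYP-D3(BJ)/def2-SVP in the gas phase. In electronic energy in the gas phase, the change from B3LYP-D3(BJ)/def2-SVP to PBE0-D3(BJ)/def2-SVP//B3LYP-D3(BJ)/def2-SVP lowers the barrier, counted from the reactant at its lowest located minimum, by 2.1 kcal/mol.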